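The groups on the reacting atoms can be read straight off the drawing: `[CH3:4][OH:7].Fc1ccc([C:2](C2CC2)=[O:6])cc1>>[CH2:4]=[O:7].Fc1ccc([C@H:2](C2CC2)[OH:6])cc1`. As drawn, from left to right, this step is an uncatalysed transfer of two hydrogens from an alcohol to a carbonyl group.

The alcohol is methanol, `[CH3:4][OH:7]`. Its carbon, C4, carries three hydrogens and the oxygen O7; of those hydrogens, H4 is the one that moves in this step, and the other two stay on C4. Beyond C4, O7 carries only H7. The partner is a ketone, `[O:6]=[C:2](c1ccc(F)cc1)C1CC1`. Its carbonyl carbon, C2, is double-bonded to O6 and carries two groups, a cyclopropyl ring and a para-fluorophenyl ring. The cyclopropyl ring has three carbons and the benzene ring six. No bond of either ring changes in this step.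

Four bonds to hydrogen are involved, two on each side. H4 travels from carbon to carbon: H4-C4 breaks and H4-C2 forms. H7 travels from oxygen to oxygen: O7-H7 breaks and H7-O6 forms. Between the heavy atoms, C4-O7 rises to a double bond and C2-O6 drops to a single bond.

The products are formaldehyde, `[CH2:4]=[O:7]`, and a secondary alcohol, `[OH:6][C@H:2](c1ccc(F)cc1)C1CC1`. In formaldehyde, C4 now bears two hydrogens and O7 none. In the new alcohol, C2 now bears the former H4, the hydroxyl oxygen O6, the cyclopropyl ring and the para-fluorophenyl ring, and it is drawn as a stereocentre with one defined configuration.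

On geometries from B3LYP-D3(BJ)/def2-SVP throughout: electronic energies in the gas phase, with barriers from the separated molecules. At B3LYP-D3(BJ)/def2-SVP this step's barrier is 25.7 kcal/mol, at B3LYP-D3(BJ)/def2-TZVP 31.1 kcal/mol: a move by +5.4 kcal/mol. In its class, 51 steps computed alike, the same change comes to +5.4 kcal/mol in the median and to between +4.7 kcal/mol and +6.1 kcal/mol in eight of ten: this step lies inside that span. Add the class's median to a barrier at B3LYP-D3(BJ)/def2-SVP: in eight of ten or more of these steps the sum lay within 0.7 kcal/mol of the barrier at B3LYP-D3(BJ)/def2-TZVP; on a next step of the class allow for as much. On this step itself 25.7 kcal/mol with the median added gives 31.1 kcal/mol, 0.0 kcal/mol from the 31.1 kcal/mol at B3LYP-D3(BJ)/def2-TZVP: within that allowance; taken as it is, the barrier at B3LYP-D3(BJ)/def2-SVP misses that at B3LYP-D3(BJ)/def2-TZVP by 5.4 kcal/mol; this step is one of the 51 steps counted.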